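Which bonds are made and broken in `CO[C:7](=[O:1])[CH-:6][N+:8]#[C:2]c1cccc(Cl)c1>>CO[c:7]1[o:1][c:2](-c2cccc(Cl)c2)[n:8][cH:6]1`, what stands at the reacting atoms, and what margin does a further step of its class call for? As drawn, from left to right, this step is a ring closure of a C-acyl nitrile ylide to an oxazole. C2-O1 is the one bond to be made, and the drawing has none to break. On the left stands an open chain. Its methyl ester group has C7 as the carbonyl carbon and O1 as the carbonyl oxygen. C7 is joined to C6, which carries one hydrogen and a formal negative charge. C6 is bonded to N8, which carries a formal positive charge and is triply bonded to C2. C2 carries a phenyl ring with a chlorine meta to the point of attachment. On the right stands a neutral oxazole with a five-membered ring. C2-O1 closes that ring through O1, C2, N8, C6 and C7. In a Kekulé drawing of the product, C7-O1 drops to a single bond, C6-C7 rises to a double bond, and C2-N8 goes from triple to double. The carbonyl group at C7 is gone, O1 is now the ring oxygen, and C7 carries the methoxy group directly. A reaction energy is the difference between the reactant and the product, each at its lowest located minimum; the geometries come from B3LYP-D3(BJ)/def2-SVP and stay the same at both levels; electronic energies in the gas phase are used throughout. From B3LYP-D3(BJ)/def2-SVP to B3LYP-D3(BJ)/def2-TZVP this step's reaction energy goes from -24.5 kcal/mol to -22.0 kcal/mol; that is a shift of +2.5 kcal/mol. In this class, with 54 steps counted, the same change of level shifts the reaction energy by +2.3 kcal/mol in the median, by +1.6 kcal/mol to +3.0 kcal/mol in eight of ten; among those counted, this step lies inside that span. On a further step of the class, the reaction energy at B3LYP-D3(BJ)/def2-TZVP is estimated as the one at B3LYP-D3(BJ)/def2-SVP plus 2.3 kcal/mol, allowing 0.7 kcal/mol (how far that span reaches from its median); it is the shift's spread that the margin measures: how near either level comes to the true value is another matter. For this step the rule yields -24.5 kcal/mol plus 2.3 kcal/mol, that is -22.2 kcal/mol; the calculation at B3LYP-D3(BJ)/def2-TZVP has -22.0 kcal/mol, a gap of 0.2 kcal/mol, inside the margin; taken over unchanged, the value at B3LYP-D3(BJ)/def2-SVP would lie 2.5 kcal/mol from the one at B3LYP-D3(BJ)/def2-TZVP. B3LYP-D3(BJ)/def2-TZVP puts this step's reaction energy too high: on the same geometries ωB97M-V/def2-TZVP gives -31.7 kcal/mol.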